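Here is the molecule you asked about: `Oc1ccc2c(c1)[o:1][c:8](-[c:7]1[c:3]([OH:6])cc(O)c[cH:5]1)[c:9]2C=[O:4]`. Your question was what it takes to carry one ring past the other, and the walk begins at the far end of the drawing. Start at the hydroxy group on the fused benzene ring. That ring shares an edge with a furan ring, which holds O1, C8 and C9. C9 carries a formyl group, and O4 is the oxygen of that group. C8 is bonded to C7, and C7 belongs to a second benzene ring with a pair of hydroxy groups on it. That link, C8-C7, is the moving part. OrbMol v2 (a neural network potential) gave both energies and geometries. The fused rings travel as one unit on one side of the link, and the second benzene ring travels as one unit on the other. The step is the passage of two joined aromatic rings through a common plane. O1 and C9 flank C8, while C3 and C5 flank C7, and these atoms are the ones to watch. Around C8-C7, O1 is bare, C9 bears an acyl carbon, C5 bears a hydrogen and C3 bears a hydroxy group. Every bond stays in place from the outset to the finish, and one drawing serves for both ends.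

The drawing leaves these open. Which atoms meet on the way through? How far does the ring turn? What does the top cost?

In the flat form C9 lines up with C5, and O1 with C3. Only this passage was computed, not the one that brings C9 past C3. The twist of one ring against the other moves from about 50° through 0° at the top to about 50°. The torsion C9-C8-C7-C3 is 180° at the top. C8-C7 keeps the value 1.46 Å from start to end. The angle C8-C7-C5 stays at 120° throughout. At the top, where C9 meets C5, O4···H5 is down to 1.95 Å. Where O1 passes C3, the nearest approach is O1···O6 at 2.52 Å.

Now for the energies. Counting starts at the starting minimum, in gas-phase electronic energy. The path from the outset crosses a saddle point 2.7 kcal/mol above the start. The barrier belongs to a single initial conformer. End minus start comes to 0.0 kcal/mol, and the two count as level. The potential imitates ωB97M-V/def2-TZVPD.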